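Read the bonds off the labels in `C=[C:6]1[O:1][C:2](=O)[C@@:8]1(C)C(F)(F)F>>C=[C:6]=[O:1].C[C:8](C(F)(F)F)=[C:2]=O`: what becomes of C8-C6, C2-O1, C8-C2 and O1-C6? The step drawn here, read from left to right, is a [2+2] cycloreversion of a 4-alkylidene beta-lactone to two ketenes.

You start from one molecule, `C=[C:6]1[O:1][C:2](=O)[C@@:8]1(C)C(F)(F)F`, and its ring has four atoms: C6, O1, C2 and C8. Which bonds are gone on the product side? Two bonds break, C8-C6 and C2-O1, and these lie opposite each other in the ring, which opens into two pieces. What is new on the product side? C8-C2 rises to a double bond, and O1-C6 rises to a double bond. Where do the atoms end up? The ketene `C=[C:6]=[O:1]` contains C6 and O1, and the ketene `C[C:8](=[C:2]=O)C(F)(F)F` contains C8 and C2. And what sits at the reacting atoms? C6 carries an exocyclic methylene group through a double bond, and that group becomes the methylene end of `C=[C:6]=[O:1]`. C2 carries a carbonyl oxygen, which becomes the ketene oxygen of `C[C:8](=[C:2]=O)C(F)(F)F`, while the ring oxygen O1 becomes the ketene oxygen of `C=C=O`. C8 carries a methyl group and a trifluoromethyl group and is a stereocentre in the reactant. In `C[C:8](=[C:2]=O)C(F)(F)F`, C8 is a doubly bonded carbon and that stereocentre is gone.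

The two reaction energies told here are taken between the separate, relaxed molecules of the two sides, as the product side's energy less the reactant side's; the class is one in which one molecule becomes two; a single level serves throughout, B3LYP-D3(BJ)/def2-SVP in the gas phase, for geometries and harmonic frequencies too. This step's reaction energy: 28.1 kcal/mol in electronic energy, 23.3 kcal/mol with zero-point energy; the correction is -4.8 kcal/mol. Zero-point energy is what vibrations hold even at absolute zero; one molecule ends as two, so some vibrations have turned into free motion, and the product side holds less zero-point energy. Class aside, over 8,144 computed steps in which one molecule becomes two, none larger than 24 non-hydrogen atoms, the median correction is -3.8 kcal/mol, four in five from -5.0 kcal/mol to -2.4 kcal/mol; so a step of no known class is estimated by its electronic reaction energy less 3.8 kcal/mol, with 1.4 kcal/mol as the margin. Narrowed to this class (54 counted steps) the median correction is -4.9 kcal/mol and four in five fall between -5.3 kcal/mol and -4.5 kcal/mol; this step lies inside that range. The reaction energy with zero-point energy of a further step of this class is estimated by its electronic reaction energy less 4.9 kcal/mol, the margin being 0.4 kcal/mol, that range's farthest reach from its median; both margins are on the correction between the two kinds of energy, neither on the level's own error. This step by the coarser rule: 24.3 kcal/mol, against 23.3 kcal/mol from the calculation, a gap of 1.0 kcal/mol, inside that rule's margin of 1.4 kcal/mol. By the class's rule the estimate is 28.1 kcal/mol less 4.9 kcal/mol, or 23.2 kcal/mol: a gap of 0.1 kcal/mol to the computed 23.3 kcal/mol, inside that rule's margin of 0.4 kcal/mol; the nearer estimate is the class's.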